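`[CH2:8]=[CH2:4].C[CH2:3][CH2:5]N`

Note to self, straight from the drawing: in the amine, C5 carries the amino group and C3 carries a methyl group, while C4 and C8 of the alkene carry hydrogens alone. The step as drawn is `[CH2:8]=[CH2:4].C[CH2:3][CH2:5]N>>[CH3:4][CH3:8].C/[CH:3]=[CH:5]\N`. In this step, as in every member of its class, two carbon-hydrogen bonds form, two carbon-hydrogen bonds break, a carbon-carbon single bond becomes a double bond and a carbon-carbon double bond becomes a single bond; the members are steps that start from two molecules, all from a public data set and recomputed here. Of a structure only the changing bonds, and which of them have an atom in common, decide on membership; 10 non-hydrogen atoms is the largest member's size.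

The two molecules are ethene and propylamine. Ethene is just two methylene carbons, C4 and C8, joined by a double bond. Propylamine is a straight three-carbon chain: C5 is the end carbon bearing the nitrogen, C3 is the middle carbon, and the methyl group is the other end. Each of the two chain carbons gives up one hydrogen: C5-H5 breaks and C3-H3 breaks. Those hydrogens end up on different ethene carbons: C4-H5 forms and C8-H3 forms. Between the carbons, C5-C3 rises to a double bond and C4-C8 drops to a single bond. At the saddle point the reacting atoms make a ring of six atoms, running C4, H5, C5, C3, H3, C8 and back to C4. New in the products: ethane, with the former H5 on C4 and the former H3 on C8, and an enamine with its double bond at C5-C3, drawn cis, where C5 bears the amino group and one hydrogen and C3 bears the methyl group and one hydrogen.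

The two barriers are taken from the separated molecules; one level serves throughout, B3LYP-D3(BJ)/def2-SVP in the gas phase, for geometries and harmonic frequencies too; in this class two molecules meet at the saddle point. A barrier with zero-point energy is the electronic barrier plus the change in the energy that vibrations retain at absolute zero. This step's barrier: 38.6 kcal/mol in electronic energy, 35.6 kcal/mol with zero-point energy; the correction is -3.0 kcal/mol. Counted over 74 of the class's steps, the correction has a median of -3.3 kcal/mol; the middle four fifths reach from -4.0 kcal/mol to -2.7 kcal/mol; the step told here lies inside that range. With only the electronic barrier of a further step in hand: take off 3.3 kcal/mol, keep 0.7 kcal/mol as margin; at least four of five counted steps lay inside. Here: 35.3 kcal/mol with the median correction, 35.6 kcal/mol by the calculation: 0.3 kcal/mol apart, inside the margin. This step's electronic barrier is better taken from ωB97M-V/def2-TZVP, which on the same geometries gives 48.8 kcal/mol.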